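A: Start from the drawing: `C[SiH:2](C)[O:7]/[CH:9]=[CH:4]\[CH:3]=[N:6]\c1ccccc1>>C[SiH:2](C)[N:6](c1ccccc1)/[CH:3]=[CH:4]\[CH:9]=[O:7]`. A dimethylsilyl group sits on O7 and a phenyl group on N6. The carbons C9, C4 and C3 link O7 to N6.

B: What happens to those atoms?

A: As drawn, from left to right, this step is a 1,5-shift of a silyl group from oxygen to nitrogen.

A: As drawn, N6-Si2 forms and O7-Si2 breaks. C3-C4 rises to a double bond and C9-O7 rises to a double bond. N6-C3 drops to a single bond and C4-C9 drops to a single bond.

B: What would one expect from the structures alone?

A: The forecaster reasoned that the cis arrangement at C9-C4 would keep the two ends close. It reasoned that silicon could take a fifth ligand and bind both oxygen and nitrogen at once. The forecaster expected a real barrier all the same, since it thought the silicon-oxygen bond strong.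

B: And the energy of the product?

A: The forecaster thought the silicon-oxygen bond stronger than the silicon-nitrogen bond. That should count against the product. It reasoned that the new carbonyl group and a nitrogen lone pair spread into the aldehyde should count for the product. It concluded that the product should lie below the reactant.

B: How high is the climb, then?

A: Let me fix the convention: barriers are counted from the reactant at its lowest located minimum; unless something else is named they are given in electronic energy, in the gas phase, at ωB97M-V/def2-TZVP//B3LYP-D3(BJ)/def2-SVP. The calculation arrives at a 6.5 kcal/mol barrier in electronic energy above the reactant at its lowest located minimum at ωB97M-V/def2-TZVP//B3LYP-D3(BJ)/def2-SVP in the gas phase. The blind forecast of 22.0 kcal/mol for the barrier in electronic energy above the reactant at its lowest located minimum at ωB97M-V/def2-TZVP//B3LYP-D3(BJ)/def2-SVP in the gas phase lies 15.5 kcal/mol over the calculated value.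

B: Add the zero-point term.

A: That version of the climb is a 6.9 kcal/mol barrier in electronic energy with zero-point energy above the reactant at its lowest located minimum at ωB97M-V/def2-TZVP//B3LYP-D3(BJ)/def2-SVP in the gas phase.

B: What is the enthalpy of activation, strictly?

A: It is the heat taken up at constant pressure on the way from the reactant to the saddle point. Here the step has a 6.0 kcal/mol barrier in enthalpy above the reactant at its lowest located minimum at ωB97M-V/def2-TZVP//B3LYP-D3(BJ)/def2-SVP in the gas phase.

B: The next kind along?

A: The step comes to an 8.6 kcal/mol barrier in free energy (harmonic, 1 atm) above the reactant at its lowest located minimum at ωB97M-V/def2-TZVP//B3LYP-D3(BJ)/def2-SVP in the gas phase.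

B: And the soft vibrations?

A: Their treatment leads to an 8.0 kcal/mol barrier in free energy (low modes after Grimme, 1 atm) above the reactant at its lowest located minimum at ωB97M-V/def2-TZVP//B3LYP-D3(BJ)/def2-SVP in the gas phase.

B: The standard state?

A: One version reads as an 8.6 kcal/mol barrier in free energy (harmonic, 1 M) above the reactant at its lowest located minimum at ωB97M-V/def2-TZVP//B3LYP-D3(BJ)/def2-SVP in the gas phase. Its companion is an 8.0 kcal/mol barrier in free energy (low modes after Grimme, 1 M) above the reactant at its lowest located minimum at ωB97M-V/def2-TZVP//B3LYP-D3(BJ)/def2-SVP in the gas phase.

B: Where does the step lead?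

A: The path ends with a reaction energy of 2.3 kcal/mol in electronic energy between the minima at the two ends of the path at ωB97M-V/def2-TZVP//B3LYP-D3(BJ)/def2-SVP in the gas phase. The two sides show a reaction energy of 2.3 kcal/mol in electronic energy between the separate, relaxed molecules of the two sides at ωB97M-V/def2-TZVP//B3LYP-D3(BJ)/def2-SVP in the gas phase. A third figure is a reaction energy of 1.7 kcal/mol in electronic energy between the minima at the two ends of the path at B3LYP-D3(BJ)/def2-SVP in the gas phase. The blind forecast of -6.0 kcal/mol for the reaction energy in electronic energy between the separate, relaxed molecules of the two sides at ωB97M-V/def2-TZVP//B3LYP-D3(BJ)/def2-SVP in the gas phase lies 8.3 kcal/mol under the calculated value.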